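`[CH2:4]([N:3]([C:6](C)=[O:5])[CH2:1][c:7]1ncnc2n([C@H]3[C@H](O)[C@H](O)[C@H](O3)CO)cnc12)[c:2]1ccccc1`

Nothing is made or broken in this step: the acetyl group, the phenyl ring on C4, the purine on C1 and the sugar ring on that purine all keep every bond they have. The molecule is `[CH2:4]([N:3]([C:6](C)=[O:5])[CH2:1][c:7]1ncnc2n([C@H]3[C@H](O)[C@H](O)[C@H](O3)CO)cnc12)[c:2]1ccccc1`. The moving part is the bond C6-N3, which joins the acetyl carbon to a nitrogen carrying the methylene groups C1 and C4. The motion is a turn around the bond from carbon to nitrogen in a tertiary amide. C4 and C1 trade places: C4 is on the side of O5 at the start, C1 at the end.

The forecaster took the barrier to be mainly the price of breaking the donation of the nitrogen lone pair into the carbonyl, with that lone pair lying roughly in the carbonyl plane at the transition state and N3 turning pyramidal. It began from an ordinary dialkyl acetamide in the gas phase and then trimmed that figure a little. C1 and C4 were both bulky benzylic-type methylenes, with C1 crowding the acetyl methyl in the starting form, and it reasoned that twisting relieved this strain. The electron-poor purine on C1 also seemed to make N3 a weaker donor. It judged the end forms close in energy, as they differed only in which methylene sat beside O5, though it placed the end a touch higher: with C1 beside O5, the ring nitrogen lone pairs could repel the oxygen, an effect partly offset by attraction between O5 and the acidic methylene hydrogens. At the start, it thought, the purine sat beside the acetyl methyl, where weak contacts between hydrogens and ring nitrogens were favourable. It also pictured the axis stretching toward a single bond between a carbonyl carbon and an amine nitrogen.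

The neural network potential OrbMol v2 supplied the energies and structures. The axis comes first. C6-N3 is 1.37 Å at the start, 1.45 Å at the saddle point and 1.37 Å at the end. The guess of 1.45 Å for the axis at the saddle point met the computed value. The torsions then trace the path of the turn. The torsion angle O5-C6-N3-C4 moves from about 0° at the start to 64° in the transition structure and to about 175° at the end. At the start the torsion angle O5-C6-N3-C1 is about 175°, at the transition state -62°, at the end about -5°. At the transition state C4 and C1 straddle the carbonyl plane and lean toward O5. What does the nitrogen do along the way? At the start the total of the bond angles around N3 is 360°, at the transition state about 335°, at the end 360°. Look next at the phenyl arm. The torsion C6-N3-C4-C2 reads 152° at the saddle point, against about 95° at the start and about 120° at the end, and a turn about N3-C4 comes with the motion. The purine arm gives its own reading. The torsion angle C6-N3-C1-C7 reads -160° at the saddle, against about -110° at the start and about -100° at the end, and the group joined through N3-C1 turns as well.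

Values are gas-phase electronic energy, measured from the starting form. The calculation finds a barrier of 18.1 kcal/mol. The path started from a single starting conformer. The same saddle point also presents a barrier of 15.9 kcal/mol for the way back. The end lies 2.2 kcal/mol above the start. Now the verdicts on the energies. On the barrier the forecaster offered 16.0 kcal/mol, which is 2.1 kcal/mol too low. The guess for end minus start, 0.5 kcal/mol, came out 1.7 kcal/mol too low. The limits of the result belong in a full answer. Only one of the two ways over the top was computed. The method behind these numbers also needs stating. The potential mimics ωB97M-V/def2-TZVPD.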